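Bonds to make and unmake in `C[c:1]1[n:5][n:6][cH:2][n:10][n:3]1.FC(F)(F)[C:8]#[CH:9]>>C[C@:1]12[N:5]=[N:6][C@H:2]([N:10]=[N:3]1)[CH:9]=[C:8]2C(F)(F)F`: C1-C8 and C2-C9 are the new ones, and nothing breaks outright. Everything else is a change of bond order, in the six-membered ring and along the alkyne.

Start with the partners as drawn. `C[c:1]1[n:5][n:6][cH:2][n:10][n:3]1` is a six-membered ring of four nitrogens and two carbons. C1 carries the methyl group and C2 carries a hydrogen. C1 and C2 are not neighbours: N5 and N6 link them along one side of the ring, N3 and N10 along the other. `[CH:9]#[C:8]C(F)(F)F` is a terminal alkyne, with the trifluoromethyl group on C8 and the hydrogen on C9.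

Now pair the ends. C1 bonds to C8 and C2 bonds to C9, so the carbon with the methyl group is joined to the carbon with the trifluoromethyl group, and the two carbons that carry hydrogen are joined to each other. The alkyne thus spans the ring from C1 to C2. In `C[C@:1]12[N:3]=[N:10][C@H:2]([CH:9]=[C:8]1C(F)(F)F)[N:6]=[N:5]2`, C1 has four neighbours: the methyl carbon, N3, N5 and C8. C2 has four as well: its hydrogen, N6, N10 and C9. The product is bicyclic, with C1 and C2 as bridgeheads and three two-atom bridges between them: N5 and N6, N10 and N3, C9 and C8. Each bridge holds one double bond. All six bonds of the old ring change order, and the four that touch C1 or C2 end up single.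

Energies are electronic, at B3LYP-D3(BJ)/def2-SVP; the barrier is counted from the complex of the two partners; each number in a solvent rests on single points at the gas-phase geometries and is set against the gas phase; 0.5 kcal/mol or less counts as about the same.

In the calculation, the addition of C8 and C9 across C1 and C2 has a barrier of 20.3 kcal/mol in the gas phase.

In acetonitrile the conductor-like model lowers the barrier by 0.6 kcal/mol and SMD raises it by 0.7 kcal/mol.

In toluene the conductor-like model lowers the barrier by 0.2 kcal/mol and SMD raises it by 1.8 kcal/mol: the first counts as about the same as in the gas phase.

Between the two solvents in the conductor-like model the barrier differs by 0.4 kcal/mol, which counts as about the same.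

The charges are IAO charges.

The labelled atoms are C1, N5, N6, C2, N10 and N3, the six atoms of the ring, and C8 and C9, the alkyne carbons; at them C1-C8 and C2-C9 form, C1-N3, C1-N5, N10-C2 and N6-C2 drop to single bonds, N3-N10 and N5-N6 rise to double bonds, and C8-C9 goes from triple to double.

Signs aside, the labelled atoms bear about as much charge at the transition state as at the reactant end of the path.

Take 100 steps computed alike whose labelled atoms bear about as much charge, signs aside, at the transition state: acetonitrile in the conductor-like model lowers the barrier in 54 of them, leaves it about the same in 33 and raises it in 13; this step is among the 54 with the lower barrier; in SMD acetonitrile raises this step's barrier.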